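Take nothing on trust, not even the drawing, until it has been read atom by atom. The step as drawn is `C[O:6][C:5][CH2:9]c1ccoc1>>C[O:6]/[CH:5]=[CH:9]/c1ccoc1`. On the left, C5 has two neighbours and bears no hydrogen: the methoxy oxygen O6 and the carbon C9. C9 bears H9, a second hydrogen and a furan ring, attached at the ring's third position, counted from the ring oxygen. The ring has five atoms, one of them oxygen. On the right, the former H9 stands on C5, C9 keeps its other hydrogen and the ring, and the methoxy group stays on C5.

As drawn, from left to right, this step is a 1,2-shift of hydrogen in a singlet carbene.

The drawing asks this much: H9-C5 forms, H9-C9 breaks, and C9-C5 rises to a double bond. No bond to the ring is drawn as changing. H9 has to pass from C9 to its neighbour C5, and a drawing holds no energy and no distance to say at what cost.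

Two conventions, then, before any figure is accepted. What follows is electronic energy at B3LYP-D3(BJ)/def2-SVP in the gas phase, with each barrier counted from the minimum at the reactant end of the path, wherever nothing else is named. Bond orders are Wiberg bond orders in the IAO basis.

Take H9, the atom that moves. How far does it stand from each carbon on the climb, and how much of each bond is there? 51% of the way along the stretch of the path in which the bonds change, the electronic energy at B3LYP-D3(BJ)/def2-SVP in the gas phase lies 17.5 kcal/mol above the minimum at the reactant end of the path; H9-C5 measures 1.34 Å (bond order 0.40), H9-C9 measures 1.30 Å (0.49).

Is that the top? Where does the transition state lie? The transition state comes at 54% of the stretch of the path in which the bonds change. How far have the bonds come there? Judged by how far the bond changes have come at the transition state, 48% on average (under 40% early, over 60% late), the transition state is central; the per cent of the stretch says where it lies on the way, which is another measure.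

How high is that transition state? The calculation puts the top at a barrier of 17.7 kcal/mol above the minimum at the reactant end of the path, in electronic energy at B3LYP-D3(BJ)/def2-SVP in the gas phase. Beside it stands a barrier of 19.7 kcal/mol above the minimum at the reactant end of the path, in electronic energy at ωB97M-V/def2-TZVP//B3LYP-D3(BJ)/def2-SVP in the gas phase. The path runs in one stage.

Next, H9-C9, the bond that has to break: how much of it remains beyond the top, and what has become of H9-C5? 73% of the way along the stretch of the path in which the bonds change, the electronic energy at B3LYP-D3(BJ)/def2-SVP in the gas phase lies 10.4 kcal/mol above the minimum at the reactant end of the path; H9-C5 measures 1.21 Å (bond order 0.71), H9-C9 measures 1.52 Å (0.20). At 73% of that stretch the path is not yet at its end: the energy there lies 66.2 kcal/mol above the minimum at the product end of the path. The whole step carries a reaction energy of -55.8 kcal/mol between the minima at the two ends of the path, in electronic energy at B3LYP-D3(BJ)/def2-SVP in the gas phase.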